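`C[C:4]#[N+:6][S-:1].CC(=O)c1ccc([C:5]#[CH:8])cc1`

Both reactions start from the same partner, `C[C:4]#[N+:6][S-:1]`, in which C4 bears a methyl group and is triply bonded to N6, with a formal positive charge on N6 and a formal negative charge on S1. Both also use a terminal alkyne, with hydrogen on C8 and a substituent on C5. The 4-acetylphenyl member, drawn with its labels, shows the atoms that react in each case: `C[C:4]#[N+:6][S-:1].CC(=O)c1ccc([C:5]#[CH:8])cc1>>CC(=O)c1ccc(-[c:5]2[c:4](C)[n:6][s:1][cH:8]2)cc1`. Two bonds form, C4-C5 and S1-C8. The product holds a five-membered ring. In that ring, C4 keeps its methyl group and is bonded to N6 and C5, while S1 links N6 to C8. C4-N6 and C5-C8, both drawn triple in the reactants, end up inside the ring.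

The one change is the group on C5. The alkyne is `[CH:8]#[C:5]c1ccc(C(C)=O)cc1` in the 4-acetylphenyl member and `[CH:8]#[C:5]C(F)(F)F` in the trifluoromethyl member. C5 is an atom that gains a bond, and the group stands directly on it. In the product the same group sits on the ring between C4 and C8. Three questions are open. What does this change do to the barrier? How long are C4-C5, the new bond at the substituted carbon, and S1-C8, the new bond at the other alkyne carbon, when the transition state is reached? Where does each step end?

Throughout, barriers are counted from the separated molecules; unless something else is named they are given in electronic energy, in the gas phase, at ωB97M-V/def2-TZVP//B3LYP-D3(BJ)/def2-SVP. Turning to the group on C5, going from the 4-acetylphenyl member to the trifluoromethyl member lowers the barrier in electronic energy above the separated molecules at ωB97M-V/def2-TZVP//B3LYP-D3(BJ)/def2-SVP in the gas phase by 3.8 kcal/mol, from 9.6 kcal/mol to 5.8 kcal/mol. For comparison, the barrier in electronic energy above the separated molecules at B3LYP-D3(BJ)/def2-SVP in the gas phase for the 4-acetylphenyl member, 5.5 kcal/mol, is higher than that for the trifluoromethyl member, 1.2 kcal/mol.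

Next come the two transition states. By bond order is meant the Wiberg bond order in the IAO basis, at B3LYP-D3(BJ)/def2-SVP. The transition state is early in both members. The group stands on C5, and the bond to that carbon is the one to inspect next. The optimised structure of the 4-acetylphenyl member has lengths of 2.39 Å for C4-C5 and 2.54 Å for S1-C8 at the transition state of the 4-acetylphenyl member, and that of the trifluoromethyl member has lengths of 2.41 Å for C4-C5 and 2.65 Å for S1-C8 at the transition state of the trifluoromethyl member. Set side by side, the two members are about the same in the C4-C5 distance, the share of its change in bond order that C4-C5 has made and the share of its change in bond order that S1-C8 has made, all at the transition state. The distance at the other alkyne carbon is S1-C8, and there S1-C8 at the transition state of the 4-acetylphenyl member, 2.54 Å, is shorter than that bond at the transition state of the trifluoromethyl member, 2.65 Å.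

As for where each step ends, the reaction energy in electronic energy between the separate, relaxed molecules of the two sides at ωB97M-V/def2-TZVP//B3LYP-D3(BJ)/def2-SVP in the gas phase for the 4-acetylphenyl member, -84.6 kcal/mol, is higher than that for the trifluoromethyl member, -92.8 kcal/mol.

Does the S1-C8 distance at the transition state go along with the barrier here?

In this pair the lower barrier in electronic energy above the separated molecules at ωB97M-V/def2-TZVP//B3LYP-D3(BJ)/def2-SVP in the gas phase goes with the longer S1-C8 distance at the transition state.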